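The reactant `[CH2:5]=[CH:1]C(=[OH+])/[CH:3]=[CH:8]/F` is built around one carbon that bears a protonated, cationic oxygen through a double bond. Two alkenyl arms sit on this oxygen-bearing carbon. One arm is a vinyl group: C1 stands next to the oxygen-bearing carbon, and C5 is its methylene end, joined to C1 by a double bond. The other arm has the same skeleton with one substituent added: C3 stands next to the oxygen-bearing carbon, and C8, at the outer end of the double bond, carries a fluorine and one hydrogen. The labelled reaction is `[OH+]=C([CH:1]=[CH2:5])/[CH:3]=[CH:8]/F>>OC1=[CH:3][C@H:8](F)[CH2:5][CH+:1]1`. The product `OC1=[CH:3][C@H:8](F)[CH2:5][CH+:1]1` contains a five-membered ring made only of carbon atoms. This ring runs from the oxygen-bearing carbon through C3, C8, C5 and C1 and back again. The oxygen is now a hydroxyl group on a carbon doubly bonded to C3, C8 holds the fluorine as a saturated ring atom, C5 is a ring methylene, and C1 is drawn as the cationic centre. From the two drawings, one bond forms, C5-C8, joining the outer ends of the two arms. C5-C1 drops to a single bond, and C3-C8 drops to a single bond.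

Three things stay open. How high is the barrier to this ring closure? Where on the path does the transition state lie? And do the bonds change in one stage or in several?

For the answers, the path is followed from the reactant end to the product end. What follows is electronic energy at B3LYP-D3(BJ)/def2-SVP in the gas phase wherever nothing else is named, with each barrier counted from the minimum at the reactant end of the path. The bond orders are of Wiberg's kind, in the IAO basis. The pair to watch is C5 and C8, the atoms of the new bond. On the way up, at 51% of the stretch of the path in which the bonds change the electronic energy at B3LYP-D3(BJ)/def2-SVP in the gas phase is 19.1 kcal/mol above the minimum at the reactant end of the path, with C5-C8 at 2.17 Å (bond order 0.31). The next place to look is the top of the profile. The transition state comes at 63% of the stretch of the path in which the bonds change, and judged by how far the bond changes have come, the transition state is central. The height of this saddle point is the next quantity. The calculation finds a barrier in electronic energy above the minimum at the reactant end of the path at B3LYP-D3(BJ)/def2-SVP in the gas phase that comes to 20.5 kcal/mol. Beside it stands a barrier in electronic energy above the minimum at the reactant end of the path at ωB97M-V/def2-TZVP//B3LYP-D3(BJ)/def2-SVP in the gas phase that comes to 18.9 kcal/mol. Next comes the course of the bond changes. C5-C8 is half changed at 65% of the stretch of the path in which the bonds change, and along the path the bonds change in one stage. What remains is the descent toward the product end, where C5 and C8 are again the atoms to look at. At 97% of the stretch of the path in which the bonds change the electronic energy at B3LYP-D3(BJ)/def2-SVP in the gas phase is 11.6 kcal/mol above the minimum at the reactant end of the path, with C5-C8 at 1.60 Å (bond order 0.88).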